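`CC[CH:1]=[N+:2]=[N-:6].C/[CH:5]=[CH:3]/C=O`

The reacting atoms form a ring of five: C1, N2 and N6 from the diazo compound `CC[CH:1]=[N+:2]=[N-:6]`, and C3 and C5 from the unsaturated aldehyde `C/[CH:5]=[CH:3]/C=O`. In the diazo partner C1 carries an ethyl group and is drawn with a double bond to N2, which bears the formal positive charge; the terminal N6 bears the formal negative charge. In the aldehyde partner C5 carries a methyl group and C3 carries the formyl group, and the two carbons are joined by a double bond. The product `CC[C@@H:1]1[N:2]=[N:6][C@H:3](C=O)[C@H:5]1C` is a five-membered ring in which N2 and N6 remain joined by a double bond and the three ring carbons each hold one substituent.

Reading the two sides against each other gives the list of changes. C1-C5 forms between the two carbon ends. N6-C3 forms between the terminal nitrogen and the carbon next to the formyl group. C1-N2 drops to a single bond, and C5-C3 drops to a single bond as well. The whole reaction is `CC[CH:1]=[N+:2]=[N-:6].C/[CH:5]=[CH:3]/C=O>>CC[C@@H:1]1[N:2]=[N:6][C@H:3](C=O)[C@H:5]1C`.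

Three questions remain open once the structures have been read. Where along the path does the transition state lie? How high is it? Do the two new bonds close together or one after the other?

Two conventions are needed for what comes next. On the bonds, by bond order is meant the Wiberg bond order in the IAO basis. On the energies, barriers are counted from the complex of the two partners; unless something else is named they are given in electronic energy, in the gas phase, at B3LYP-D3(BJ)/def2-SVP.

The place to look at on the way from the reactant end is the top of the energy profile, and there the distances between the two pairs of atoms that are to be joined. In the calculation, 34% into the stretch of the path in which the bonds change, the electronic energy at B3LYP-D3(BJ)/def2-SVP in the gas phase stands at 9.6 kcal/mol above the complex of the two partners; C1-C5 is 2.12 Å long (bond order 0.41), N6-C3 is 2.52 Å long (0.19). As for the position of the saddle point, the transition state lies at 34% of the stretch of the path in which the bonds change. The climb to this point comes out as a barrier in electronic energy above the complex of the two partners at B3LYP-D3(BJ)/def2-SVP in the gas phase that comes to 9.6 kcal/mol. A single-point energy on the same geometry yields a barrier in electronic energy above the complex of the two partners at ωB97M-V/def2-TZVP//B3LYP-D3(BJ)/def2-SVP in the gas phase that comes to 11.2 kcal/mol.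

The question of sequence concerns the carbon-carbon and the nitrogen-carbon contacts over the entire stretch. The computed bond orders settle it: along the path N6-C3 lags behind C1-C5.

What is left to inspect is the product end of the path, where the five atoms are close to the ring as drawn; the quantities to read there are again the energy and the two new bonds. 97% into the stretch of the path in which the bonds change, the electronic energy at B3LYP-D3(BJ)/def2-SVP in the gas phase stands at 19.3 kcal/mol below the complex of the two partners; C1-C5 is 1.57 Å long (bond order 0.95), N6-C3 is 1.67 Å long (0.84).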